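The first thought on seeing `c12ncc(C#N)c([c:9]1[cH:4][c:6](NCc1ccccc1C#N)cc2)NC1CCCC1.[CH3:3]>>c1c(CN[C:6]2[C@@H:4]([CH3:3])[C:9]3C(NC4CCCC4)=C(C=NC3=CC=2)C#N)c(ccc1)C#N` concerned C4, the ring carbon that gains the methyl group. The change drawn is an attack of a small carbon radical at a carbon of a six-membered aromatic ring. The substrate has two fused six-membered rings. One of them carries the ring nitrogen, the cyano group and the cyclopentylamino group. In the other, C4 stands between C6, which bears the benzylic amino nitrogen, and the ring-fusion carbon C9. One new bond forms, C4-C3, and nothing breaks. As drawn, C9-C4 and C6-C4 drop to single bonds, C4 carries both hydrogen and methyl, and the unpaired electron is placed on C9.

The forecaster pictured a radical spread over the remaining ring system. It reasoned from methyl addition to plain benzene as its reference. The forecaster argued that this site of a bicyclic system should lose less ring stabilisation than benzene. It reasoned that the resulting radical should spread over a larger framework, and that both effects should lower the barrier. The forecaster thought that the cyano group and the ring nitrogen should suit the methyl radical slightly. It judged that the amino group on C6 should have only a small effect on the barrier. The forecaster assumed that the groups beside C4 would cost little, because the radical should approach perpendicular to the ring. The forecaster expected an early, reactant-like transition state with a long forming bond. It concluded with one value for the barrier and one for C4-C3 at the saddle point.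

Both can now be set against the calculation, beginning with its terms. For the energies, the zero is the separated molecules, in gas-phase electronic energy. Energies and coordinates stem from OrbMol v2, a neural network potential.

The addition of the methyl radical to C4 comes out with a 3.7 kcal/mol barrier. The blind forecast of 7.5 kcal/mol for the barrier was 3.8 kcal/mol too high. For the overall step, the calculation places a reaction energy of -28.8 kcal/mol, between the separate, relaxed molecules of the two sides. The barrier comes from one initial conformer.

The geometry comes next, with the two ring bonds at C4. The optimised structures have C9-C4 at 1.41 Å at the path's reactant end, C9-C4 at 1.43 Å at the transition state and C9-C4 at 1.51 Å at the end of the path. On the side of the amino group, the same three pictures show a C6-C4 separation of 1.38 Å at the start of the path, C6-C4 at 1.40 Å at the saddle and C6-C4 at 1.50 Å at the end of the path. The new bond shows a C4-C3 distance of 1.55 Å at the path's end and C4-C3 at 2.30 Å at the saddle. The guess of 2.30 Å for C4-C3 turned out right to the printed digit. The potential was fitted to ωB97M-V/def2-TZVPD. To match DFT on similar steps, the energy of the separated reactants was raised by four tenths of a kcal/mol.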